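How close do the two ends of this chain have to get before the ring snaps shut? I start with the drawing, as I would with any route I am planning. `COC(OC)[C:2]#[N+:1][N-:6]/[C:8](OC)=[N:7]/C>>COC(OC)[c:2]1[n:7](C)[c:8](OC)[n:6][n:1]1` As drawn, from left to right, this step is a ring closure of an N-imidoyl nitrile imine to a 4H-1,2,4-triazole.

Walk along the reactant. C2 carries the dimethoxymethyl group and is triple-bonded to N1, which bears the formal plus charge. N1 is joined to N6, which bears the formal minus charge. N6 is joined to C8, which carries a methoxy group and is double-bonded to N7, and N7 carries a methyl group. The product holds a five-membered ring. C2-N7 is the one bond that forms, and no bond breaks. Around the ring, C2-N1 drops from a triple to a double bond, N6-C8 gains double-bond character, and C8-N7 drops to a single bond.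

That leaves me with practical questions. What distance do the two ends reach at the saddle point? How much bonding exists across that gap, and what has happened to the neighbouring bonds? Do the charges on the two closing atoms shift on the way up? How high is the climb, and where does it finish?

The optimised saddle point has C2-N7 at 2.46 Å at the transition state, and the finished ring has C2-N7 at 1.39 Å at the product end of the path. By bond order is meant the Wiberg bond order in the IAO basis, by charge the IAO charge, at B3LYP-D3(BJ)/def2-SVP. Across the gap, the saddle point carries a bond order of 0.19 for C2-N7 at the transition state. C2-N7 has covered 13% of the way to its product bond order. Around the ring, the calculation has a bond order of 1.12 for N6-C8, a bond order of 2.21 for C2-N1 and a bond order of 1.65 for C8-N7. This is an early transition state.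

Now the charges on the two closing atoms. The starting structure has C2 with a charge of 0.02 e at the reactant end of the path and N7 with a charge of -0.40 e. The saddle point has C2 with a charge of 0.10 e at the transition state and N7 with a charge of -0.37 e.

Next come the heights: unless the sentence names something else, read every energy as enthalpy at ωB97M-V/def2-TZVP on geometries from B3LYP-D3(BJ)/def2-SVP in the gas phase and every barrier as measured from the reactant at its lowest located minimum. The climb to the saddle point comes out as a 5.6 kcal/mol barrier in enthalpy above the reactant at its lowest located minimum at ωB97M-V/def2-TZVP//B3LYP-D3(BJ)/def2-SVP in the gas phase. Does a solvent around the molecule change that figure? Going from the gas phase to the SMD (solvation model based on density) continuum model of acetonitrile at B3LYP-D3(BJ)/def2-SVP, in electronic energy, moves the barrier, counted from the reactant at its lowest located minimum, by 0.2 kcal/mol: the two values count as about the same.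

And where does the step finish? The ring closure ends with a reaction energy of -61.7 kcal/mol in enthalpy between the reactant and the product, each at its lowest located minimum at ωB97M-V/def2-TZVP//B3LYP-D3(BJ)/def2-SVP in the gas phase.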